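What happens along the way in `C[SiH:9](C)[CH2:1][C:6](C1CCC1)=[O:5]>>C[SiH:9](C)[O:5][C:6](C1CCC1)=[CH2:1]`, and how high is the climb?

Let us take it slowly and start with the drawing. C6 is a carbonyl carbon with a double bond to O5. It carries a cyclobutyl ring on one side and the methylene carbon C1 on the other. C1 is bonded to Si9, and Si9 carries two methyl groups and one hydrogen. Compare the two sides of the arrow: Si9-C1 breaks and Si9-O5 forms, while C1-C6 rises to a double bond and C6-O5 drops to a single bond. The cyclobutyl ring stays as drawn.

The step drawn here, read from left to right, is a 1,3-shift of a silyl group from carbon to oxygen.

Before any numbers, ask what the structures alone would suggest. The forecaster pictured Si9, C1, C6 and O5 as a four-membered arrangement. The forecaster reasoned that silicon would tolerate a fifth neighbour, and it expected O5 to begin bonding to Si9 before Si9-C1 gave way. It reasoned that the electrons of the breaking bond would then flow into the carbon-carbon pi bond. It expected the barrier to be set by the acute four-membered ring and by C1, which would have only hydrogens to support carbanion-like character. It guessed one concerted event with a single saddle and no intermediate, and it expected the transition state to sit roughly midway.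

Now for what the calculation has to say. Energies are given in electronic energy at B3LYP-D3(BJ)/def2-SVP in the gas phase, unless something else is named, and a barrier is counted from the minimum at the reactant end of the path. Also, by bond order is meant the Wiberg bond order in the IAO basis.

Watch Si9 and its distances to O5 and C1: at 3% of the stretch of the path in which the bonds change the electronic energy at B3LYP-D3(BJ)/def2-SVP in the gas phase is 12.9 kcal/mol above the minimum at the reactant end of the path, with Si9-O5 at 2.49 Å (bond order 0.08), Si9-C1 at 1.94 Å (0.81).

Where does the transition state lie? The transition state lies at 57% of the stretch of the path in which the bonds change. The blind forecast that the transition state would be central holds: the two forming and breaking bonds have made 55% of their change in bond order at the transition state, on average: by that measure (under 40% early, over 60% late) it is central; where it lies on the way, in per cent of the stretch, is another measure.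

How high is that saddle? One figure from the calculation is a barrier of 30.0 kcal/mol in electronic energy above the minimum at the reactant end of the path at ωB97M-V/def2-TZVP//B3LYP-D3(BJ)/def2-SVP in the gas phase. The path's own figure is a barrier of 34.1 kcal/mol in electronic energy above the minimum at the reactant end of the path at B3LYP-D3(BJ)/def2-SVP in the gas phase. The blind forecast of 33.0 kcal/mol for the barrier in electronic energy above the minimum at the reactant end of the path at B3LYP-D3(BJ)/def2-SVP in the gas phase was 1.1 kcal/mol too low, which counts as a hit.

Do Si9-O5 and Si9-C1 change together or one after the other? Si9-C1 and Si9-O5 are about equally far along at the transition state. Si9-O5 is half changed at 54% of the stretch of the path in which the bonds change, and Si9-C1 is half changed at 54% of that stretch. The blind forecast that Si9-O5 would change before Si9-C1 along the path stays open: the calculation does not settle it.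

Now the shape of the whole climb: the forecast that the path would run in one stage holds: the path has a single stage.

Return to Si9, O5 and C1 once more: at 97% of the stretch of the path in which the bonds change the electronic energy at B3LYP-D3(BJ)/def2-SVP in the gas phase is 15.0 kcal/mol above the minimum at the reactant end of the path, with Si9-O5 at 1.76 Å (bond order 0.70), Si9-C1 at 2.74 Å (0.04).

The point at 97% of that stretch is not the path's end: its energy stands 22.8 kcal/mol above the minimum at the product end of the path. For the step as drawn, the calculation gives a reaction energy in electronic energy between the minima at the two ends of the path at B3LYP-D3(BJ)/def2-SVP in the gas phase that comes to -7.8 kcal/mol.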